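A: Start with the reactant as drawn, `C/[C:3](=[N:1]\N)[C:8](=[O:7])[NH2:9]`. C3 carries a methyl group, a double bond to N1 and a single bond to the amide carbon C8. N1 bears an amino group. C8 holds the oxygen O7 and the amino nitrogen N9.

B: And the product?

A: `C[C:3]([N:1](N)[NH2:9])=[C:8]=[O:7]`. N9 has left C8 and now sits on N1, with its hydrogens still on it. N9-N1 forms and C8-N9 breaks.

B: What happens to the bonds in between?

A: C3-N1 drops to a single bond, and C8-C3 rises to a double bond. C8 is left with two double bonds, one to C3 and one to O7.

B: Which atoms take part at the saddle point?

A: N1, C3, C8 and N9. At the saddle point the reacting atoms form a ring of four atoms.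

B: At which level were the structures found?

A: The saddle point and the minima on both sides were optimised at B3LYP-D3(BJ)/def2-SVP, and every other level is a single point on those structures.

B: Then the open questions. How high is the barrier for moving an amino group across that ring? How does the number move when the level changes? Give me the convention before any energy.

A: Here it is: barriers are counted from the minimum at the reactant end of the path; unless something else is named they are given in electronic energy, in the gas phase, at B3LYP-D3(BJ)/def2-SVP.

B: The barrier, then, level by level?

A: In the calculation, keeping the structures of the saddle point and of the minima on both sides as B3LYP-D3(BJ)/def2-SVP gave them, the barrier in electronic energy above the minimum at the reactant end of the path in the gas phase is 81.9 kcal/mol at B3LYP-D3(BJ)/def2-SVP, 81.9 kcal/mol at B3LYP/def2-SVP and 85.2 kcal/mol at M06-2X/def2-TZVP.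

B: What about the reaction energy?

A: The geometry's own level gives a 65.3 kcal/mol reaction energy in electronic energy between the minima at the two ends of the path at B3LYP-D3(BJ)/def2-SVP in the gas phase. Next comes a 65.4 kcal/mol reaction energy in electronic energy between the minima at the two ends of the path at B3LYP/def2-SVP//B3LYP-D3(BJ)/def2-SVP in the gas phase. The third value is a 62.8 kcal/mol reaction energy in electronic energy between the minima at the two ends of the path at M06-2X/def2-TZVP//B3LYP-D3(BJ)/def2-SVP in the gas phase.

B: Now the shifts of the barrier, in the same order. What does the dispersion term do?

A: For this saddle point, at B3LYP-D3(BJ)/def2-SVP, in electronic energy, the D3(BJ) dispersion term moves the barrier, counted from the minimum at the reactant end of the path, by 0.0 kcal/mol, which counts as about the same.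

B: And the remaining level?

A: There, set against B3LYP-D3(BJ)/def2-SVP, M06-2X/def2-TZVP//B3LYP-D3(BJ)/def2-SVP raises the barrier, counted from the minimum at the reactant end of the path, by 3.3 kcal/mol, both in electronic energy in the gas phase.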